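In `COC(=O)[C:1](=[CH2:5])[C:2](C(=O)OC)=[N+:9]=[N-:8]>>COC(=O)[C:1]1=[C:2](C(=O)OC)[N:9]=[N:8][CH2:5]1` one bond has to be made, C5-N8, and none has to be broken. The step drawn here, read from left to right, is a 1,5-electrocyclisation of a vinyldiazo compound to a 3H-pyrazole. The reactant `[CH2:5]=[C:1](C(=O)OC)[C:2](=[N+:9]=[N-:8])C(=O)OC` carries a methyl ester group on each of two adjacent carbons, C1 and C2, which are joined by a single bond. C2 is the diazo carbon: it is double-bonded to N9, which bears the formal positive charge, and N9 is double-bonded to the terminal N8, which bears the formal negative charge. C1 is the vinyl carbon, double-bonded to the methylene end C5. N8 and C5 are the two ends of the five-atom sequence C5, C1, C2, N9, N8. The new C5-N8 bond closes this sequence into the five-membered ring of `COC(=O)[C:1]1=[C:2](C(=O)OC)[N:9]=[N:8][CH2:5]1`. In that ring C1-C2 rises to a double bond and C5-C1 drops to a single bond. C5 is now a ring methylene between C1 and N8, C2 bears its ester group and a single bond to N9, and the formal charges are gone. Barriers from the reactant at its lowest located minimum, in electronic energy, in the gas phase, on geometries optimised at B3LYP-D3(BJ)/def2-SVP. The barrier of this step: 32.3 kcal/mol at B3LYP/def2-SVP; 31.8 kcal/mol at B3LYP-D3(BJ)/def2-SVP; the move, -0.5 kcal/mol. The class's own record, 65 steps computed alike: a median move of -0.3 kcal/mol, eight of ten from -0.7 kcal/mol to -0.1 kcal/mol: this step lies inside that span. A small median move, -0.3 kcal/mol: the allowance is what to mind; for a next step of this class computed alike, add the class's median to its barrier at B3LYP/def2-SVP and allow 0.4 kcal/mol either way for the barrier at B3LYP-D3(BJ)/def2-SVP: in the class itself that held for eight of ten or more of the steps. This step's own barriers, 32.3 kcal/mol at B3LYP/def2-SVP and 31.8 kcal/mol at B3LYP-D3(BJ)/def2-SVP, differ by 0.5 kcal/mol; once the median is added the distance is 0.2 kcal/mol (the sum: 32.0 kcal/mol): within the allowance. This step is one of the 65 steps counted.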